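The ethoxy member: `CCO[C:1]1=[CH:6][CH:7]=[CH:2][C:8](C)(C)[S:4]1>>CCO[C:1](/[CH:6]=[CH:7]\[CH:2]=[C:8](C)C)=[S:4]`. The 3,5-difluorophenyl member: `C[C:8]1(C)[CH:2]=[CH:7][CH:6]=[C:1](c2cc(F)cc(F)c2)[S:4]1>>C[C:8](C)=[CH:2]/[CH:7]=[CH:6]\[C:1](c1cc(F)cc(F)c1)=[S:4]`. Each of the two reactions drawn here, read from left to right, is a six-electron ring opening of a 2H-thiopyran, in which the bond from sulfur to the saturated ring carbon breaks, to an open-chain thiocarbonyl compound with a cis middle double bond.

Same in both reactions: a six-membered ring of one sulfur and five carbons, with two methyl groups on its saturated carbon. Going round the ring, the atoms run S4, C1, C6, C7, C2, C8 and back to S4. C6-C1 and C2-C7 are drawn as double bonds, and C8 is the saturated carbon. The bond changes are also shared. S4-C8 breaks, and that opens the ring; no new bond forms between atoms that were apart. S4-C1 rises to a double bond, C8-C2 rises to a double bond and C7-C6 rises to a double bond. C2-C7 drops to a single bond and C6-C1 drops to a single bond.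

Now the one difference, the group on C1. In the ethoxy member it is an ethoxy group, bound to C1 through oxygen. In the 3,5-difluorophenyl member it is a phenyl ring bound to C1 through a ring carbon, with a fluorine at each meta position. C1 is bonded to S4: the group stands next to the sulfur end of the breaking bond, one atom from S4-C8 itself. C1 gains no neighbour and loses none, and S4-C1 and C6-C1 meet at it. The products are open chains running C1, C6, C7, C2, C8. S4 stays on C1 as the thiocarbonyl sulfur, the varied group stays on C1 beside it, and the two methyl groups stay on C8, at the other end of the chain.

The geometries come from B3LYP-D3(BJ)/def2-SVP for both kinds of energy, the harmonic frequencies from the same level; all barriers here come from one level, B3LYP-D3(BJ)/def2-SVP, in the gas phase; for either member a barrier is the height above the reactant at its lowest located minimum; two barriers that lie 1.0 kcal/mol or less apart count as too close to call; 298.15 K and 1 atm, ideal gas, are the conditions of the free energies. The ethoxy member's barrier stands at 16.4 kcal/mol and the 3,5-difluorophenyl member's at 25.3 kcal/mol in electronic energy; between the two lies a gap of 8.9 kcal/mol, the ethoxy member being the lower. The ethoxy member comes to a barrier of 15.3 kcal/mol in free energy, the 3,5-difluorophenyl member to one of 23.5 kcal/mol; between the two lies a gap of 8.2 kcal/mol, the ethoxy member being the lower. From electronic energy to free energy the ethoxy member's barrier moves by -1.1 kcal/mol and the 3,5-difluorophenyl member's by -1.8 kcal/mol; the gap, the 3,5-difluorophenyl member's barrier less the ethoxy member's, goes from +8.9 kcal/mol to +8.2 kcal/mol: a move of 0.7 kcal/mol. For the 263 pairs counted in this class, which 242 reactions make up, a gap moves by 0.2 kcal/mol in the median where a barrier moves by 1.6 kcal/mol (sizes alone), and by 0.7 kcal/mol or less in eight pairs of ten; 160 of the pairs have a gap that is called in electronic energy: in free energy the order is kept in 150 of these, turned round in none and too close to call in 10; the count takes in this pair too. Where a further pair of the class comes in, take the gap in electronic energy as the estimate of the gap in free energy, usually to within 0.7 kcal/mol; the barriers themselves move at least twice as far: 1.6 kcal/mol in the median against 0.2 kcal/mol; these numbers are on the change of the kind of energy alone, not on how true the harmonic treatment is. For this pair the gap's move is 0.7 kcal/mol: within the 0.7 kcal/mol that covers eight cases of ten; the ethoxy member has the lower barrier in electronic energy and in free energy alike: the order holds.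

How often such an estimate holds was counted on some computed cases of the class; for further cases it may hold less often.

Outside that comparison, on the same geometries, the more reliable ωB97M-V/def2-TZVP gives electronic barriers of 25.4 kcal/mol for the ethoxy member and 32.9 kcal/mol for the 3,5-difluorophenyl member.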